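Look at the drawing with me: `COc1cccc([C@H:5]2[CH2:7][C:9](=O)[CH2:2]2)c1>>COc1cccc([CH:5]=[CH2:2])c1.O=[C:9]=[CH2:7]`. What sits on the atoms that react? On the left you have a four-membered carbocycle with a ketone in it. C9 is the carbonyl carbon, and it carries the oxygen as a double bond. On either side of it stand C7 and C2, both methylene groups. Across the ring from C9 lies C5, which bears one hydrogen and a phenyl ring, and that phenyl ring has a methoxy group meta to C5. The step drawn here, read from left to right, is a [2+2] cycloreversion of a cyclobutanone to a ketene and an alkene. Which bonds go? C7-C5 breaks and C2-C9 breaks; these two ring bonds share no atom. What is new on the right? C5-C2 rises to a double bond, giving the alkene `[CH2:2]=[CH:5]c1cccc(OC)c1`, in which C2 is now a terminal methylene and C5 a vinylic carbon on the phenyl ring. C7-C9 rises to a double bond as well, giving the ketene `[CH2:7]=[C:9]=O`, in which C9 now bears two double bonds, one to oxygen and one to C7. Barriers from the reactant at its lowest located minimum, in electronic energy, in the gas phase, on geometries optimised at B3LYP-D3(BJ)/def2-SVP. 40.6 kcal/mol at B3LYP/def2-SVP, 40.5 kcal/mol at B3LYP-D3(BJ)/def2-SVP: this step's barrier moves by -0.1 kcal/mol between the two. The 44 steps of its class computed alike show -0.8 kcal/mol in the median for that change, eight of ten between -1.3 kcal/mol and -0.3 kcal/mol: this step lies over the upper end of that span. Take the barrier at B3LYP/def2-SVP of a next step computed alike and add the median of its class; the barrier at B3LYP-D3(BJ)/def2-SVP should lie within 0.5 kcal/mol of that: eight of ten or more of the counted steps lay inside. This step's own barriers, 40.6 kcal/mol at B3LYP/def2-SVP and 40.5 kcal/mol at B3LYP-D3(BJ)/def2-SVP, differ by 0.1 kcal/mol; with the median added the sum reads 39.8 kcal/mol and misses by 0.7 kcal/mol: outside the allowance; on this step the median added makes the miss larger, not smaller. This step is itself among the 44 steps counted.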